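Look first at what sits on the sulfur in this reaction, drawn with its labelled atoms: `FC(F)(F)[S@:9]([CH2:7][CH:8]=[CH2:2])=[O:1]>>FC(F)(F)[S:9][O:1][CH2:2][CH:8]=[CH2:7]`. The step drawn here, read from left to right, is a [2,3]-sigmatropic rearrangement of an allylic sulfoxide or selenoxide (the Mislow-Evans type).

What does the reactant, `[CH2:2]=[CH:8][CH2:7][S@:9](=[O:1])C(F)(F)F`, carry at its reacting atoms? S9 bears three different groups: the trifluoromethyl group, the oxygen O1 on a double bond, and an allyl chain that starts at the methylene carbon C7. S9 is drawn with one definite configuration. Next to C7 stands C8, a carbon with one hydrogen, and C8 is double-bonded to C2, the terminal methylene end of the chain. The three fluorines sit on a carbon outside the reacting set, and that carbon keeps its place on S9 from left to right. The hydrogens stay on the carbons that carry them.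

Which bonds change? C7-S9 breaks, and a new bond C2-O1 forms at the other end of the chain. C8-C7 rises to a double bond, C2-C8 drops to a single bond, and S9-O1 drops to a single bond. How many atoms take part at the transition state? Five: S9, O1, C2, C8 and C7 make up the ring of reacting atoms at the saddle point.

And the product, `[CH2:7]=[CH:8][CH2:2][O:1][S:9]C(F)(F)F`? The allyl chain hangs from oxygen through C2, its double bond stands between C8 and C7, and S9 carries two groups, O1 and the trifluoromethyl group, with no configuration drawn at sulfur.

Counted from the reactant at its lowest located minimum: electronic energies, gas phase, geometries from B3LYP-D3(BJ)/def2-SVP throughout. This step's barrier reads 11.3 kcal/mol at B3LYP/def2-SVP and 10.9 kcal/mol at B3LYP-D3(BJ)/def2-SVP, a move by -0.4 kcal/mol. Its class, 63 steps computed alike, has a median of -0.8 kcal/mol for that change, with eight of ten from -1.4 kcal/mol to 0.0 kcal/mol: this step lies inside that span. What to allow for on a next step of this class computed alike: 0.8 kcal/mol around the barrier at B3LYP/def2-SVP with the class's median added, as in eight of ten or more of these steps. On this step itself 11.3 kcal/mol with the median added gives 10.5 kcal/mol, 0.4 kcal/mol from the 10.9 kcal/mol at B3LYP-D3(BJ)/def2-SVP: within that allowance; with nothing added the two barriers lie 0.4 kcal/mol apart; this step is one of the 63 steps counted. On the same geometries the more reliable ωB97M-V/def2-TZVP gives this step a barrier of 22.4 kcal/mol.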